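`Clc1c[c:4](=[O:1])[nH:8]o1.[OH2:6]`

Two bonds have to form, H8-O6 and O1-H6, and two have to break, H8-N8 and O6-H6, in the step `Clc1c[c:4](=[O:1])[nH:8]o1.[OH2:6]>>Clc1c[c:4]([OH:1])[n:8]o1.[OH2:6]`. As drawn, from left to right, this step is a tautomerisation by a 1,3-proton shift over one relay molecule.

The drawing can be read side by side. The ring has five atoms and carries a chlorine on the carbon next to the ring oxygen. On the left of the arrow, `Clc1c[c:4](=[O:1])[nH:8]o1` holds H8 on N8, and O1 stands on C4 as a carbonyl oxygen. Its partner `[OH2:6]` is the water molecule that carries H6 on O6. On the right, `Clc1c[c:4]([OH:1])[n:8]o1` holds the former H6 on O1, and `[OH2:6]` is again water, now with the former H8 on O6. N8 and O1 are both bonded to C4, so the two sites that trade a hydrogen lie across that one carbon. H8 travels from N8 to O6, and H6 travels from O6 to O1. Between the two sides, C4-O1 drops to a single bond and C4-N8 rises to a double bond.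

Two matters stay open: the place of the transition state on the path, and the way the changes at H8 and H6 run against one another.

Where does the transition state lie? The transition state is reached at 40% of the stretch of the path in which the bonds change. Judged by how far the bond changes have come, the transition state is early.

How high that point stands, and what its bonds look like, come next. For the heights, energies are given in electronic energy at B3LYP-D3(BJ)/ma-def2-SVP (with p functions on hydrogen) in a conductor-like polarizable continuum model of water and a barrier is counted from the complex of the two partners, unless something else is named; the geometries were optimised in that medium too. For the bonds, by bond order is meant the Wiberg bond order in the IAO basis. The atoms to look at here are H8 and H6, each with its two partners. The point at 40% of the stretch of the path in which the bonds change has an electronic energy at B3LYP-D3(BJ)/ma-def2-SVP (with p functions on hydrogen) in a conductor-like polarizable continuum model of water of 14.0 kcal/mol above the complex of the two partners, with 1.15 Å for H8-O6 (bond order 0.48), 1.53 Å for O1-H6 (0.23), 1.37 Å for H8-N8 (0.39), 1.06 Å for O6-H6 (0.63). The climb comes out as a barrier of 14.0 kcal/mol at B3LYP-D3(BJ)/ma-def2-SVP (with p functions on hydrogen) in a conductor-like polarizable continuum model of water, in electronic energy, above the complex of the two partners. Beside it stands a barrier of 14.9 kcal/mol at ωB97M-V/def2-TZVP//B3LYP-D3(BJ)/ma-def2-SVP (with p functions on hydrogen) in a conductor-like polarizable continuum model of water, in electronic energy, above the complex of the two partners.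

Do the two bonds at H6, O1-H6 and O6-H6, change together or one after the other? Along the path O1-H6 and O6-H6 change together. The path runs in one stage.

And how do the two bonds at H8 stand against each other at the transition state? H8-O6 and H8-N8 are about equally far along at the transition state.

How does H8-N8 stand against O1-H6 there? At the transition state, H8-N8 is further along than O1-H6.

Further along, the atoms to look at are O1 and O6 with their new hydrogens. The point at 95% of the stretch of the path in which the bonds change has an electronic energy at B3LYP-D3(BJ)/ma-def2-SVP (with p functions on hydrogen) in a conductor-like polarizable continuum model of water of 0.5 kcal/mol above the complex of the two partners, with 0.98 Å for H8-O6 (bond order 0.75), 1.00 Å for O1-H6 (0.70), 1.80 Å for H8-N8 (0.12), 1.67 Å for O6-H6 (0.15). From the point at 95% of that stretch the energy has 2.0 kcal/mol yet to fall to the minimum at the product end of the path. The calculation gives a -1.5 kcal/mol reaction energy at B3LYP-D3(BJ)/ma-def2-SVP (with p functions on hydrogen) in a conductor-like polarizable continuum model of water, in electronic energy, between the minima at the two ends of the path.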